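On seeing `C[Si](C)(C)C[C:4]1=[C:8](C)[CH2:9][C:6](=[O:3])[CH2:2]1>>C[Si](C)(C)C[C:4]([C:8](C)=[CH2:9])=[CH2:2].[C-:6]#[O+:3]`, the forecaster thought first of the carbonyl carbon C6 and its two methylene neighbours. I read the drawing in the same order. The ring on the left has five atoms: C2, C4, C8, C9 and C6. C6 carries O3. C2 and C9 are the methylene carbons on either side of C6. C4 and C8 share the ring double bond. C4 bears the trimethylsilylmethyl group. C8 bears a methyl group. On the right I find an open-chain diene and carbon monoxide.

Now I commit to what must change. C2-C6 breaks. C9-C6 breaks. C4-C8 drops to a single bond. C2-C4 rises to a double bond, and C8-C9 does the same. C6 leaves with O3 as carbon monoxide, and C6-O3 rises to a triple bond.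

The step drawn here, read from left to right, is a cheletropic loss of carbon monoxide from a cyclic ketone to a diene.

I follow the forecaster's reasoning before I touch any number. The forecaster reasoned that the step would create no specially stabilised ring. It reasoned that the carbonyl would offer nothing to drive the step. The forecaster thought the methyl group and the silicon-bearing group would support the developing diene slightly. It concluded that they would lower the barrier a little and not dramatically.

Next comes the geometry of the saddle point. The forecaster expected a transition state neither very early nor very late. It reasoned that the two different substituents would make the transition state slightly unsymmetric. It expected C2-C6 to be a little longer than C9-C6. It thought the silyl group would better support partial positive character at C4 and C2 as C6 withdrew, which is probably mistaken for C2, since the allylic charge that this group can support would lie on C4 and C9.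

That is the whole forecast. I turn to the calculation, and I begin with the energy. Unless something else is named, an energy here is an electronic energy at ωB97M-V/def2-TZVP on geometries from B3LYP-D3(BJ)/def2-SVP in the gas phase, and a barrier is counted from the minimum at the reactant end of the path. I take the two ends of the path and ask what separates them. The calculation gives a reaction energy in electronic energy between the minima at the two ends of the path at ωB97M-V/def2-TZVP//B3LYP-D3(BJ)/def2-SVP in the gas phase that comes to 26.8 kcal/mol. Now I ask how high the pass between them stands. For this step I have a barrier in electronic energy above the minimum at the reactant end of the path at ωB97M-V/def2-TZVP//B3LYP-D3(BJ)/def2-SVP in the gas phase that comes to 58.6 kcal/mol. The blind forecast of 45.0 kcal/mol for the barrier in electronic energy above the minimum at the reactant end of the path at ωB97M-V/def2-TZVP//B3LYP-D3(BJ)/def2-SVP in the gas phase lies 13.6 kcal/mol under the calculated value.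

The energy is settled, so I move to the distances. I start with the bond on the side of C4. The optimised structure has a C2-C6 distance of 1.53 Å at the reactant end of the path and a C2-C6 distance of 2.10 Å at the transition state. The forecast of 2.18 Å for C2-C6 is 0.08 Å longer than the calculated value and counts as a hit.

Now I cross the ketone to the side of C8. Here the structure has a C9-C6 distance of 1.53 Å at the reactant end of the path and a C9-C6 distance of 2.13 Å at the transition state. The forecast of 2.14 Å for C9-C6 is 0.01 Å longer than the calculated value and counts as a hit.

Distances give me only the skeleton. I want the electrons as well. The charges are IAO charges and the bond orders are of Wiberg's kind, in the IAO basis, at B3LYP-D3(BJ)/def2-SVP. I look at the two breaking bonds. The bond order of C2-C6 at the transition state, 0.43, and that of C9-C6, 0.41, are about the same. Then I look along the chain of the diene. At the saddle point I read a C2-C4 bond order of 1.39 at the transition state and a C8-C9 bond order of 1.41. Between them stands a C4-C8 bond order of 1.34. The departing fragment comes next, with a C6-O3 bond order of 2.20.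

Charges are the next check, and I compare each atom with itself. The carbonyl carbon goes from a charge of 0.39 e on C6 at the reactant end of the path to a charge of 0.19 e on C6 at the transition state. At one methylene end I pair a charge of -0.30 e on C2 at the reactant end of the path with a charge of -0.28 e on C2 at the transition state. At the other I pair a charge of -0.30 e on C9 at the reactant end of the path with a charge of -0.27 e on C9 at the transition state.

One question remains. How far along is the step at the saddle point? C2-C6 has covered 56% of the way to its product bond order. C9-C6 has covered 58% of the way to its product bond order. On average the two breaking bonds stand at 57% of their change in bond order. I compare the two bonds directly. C9-C6 and C2-C6 are about equally far along at the transition state. The calculation also assigns a synchronicity of 0.98 at the transition state. I check the shape of the whole path. Along the path the bonds change in one stage. The blind forecast that the transition state would be central holds: the saddle point is central.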